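What can be read off the drawing alone? The reactant `N[C:5](=O)[O:8][NH:4][OH:9]` has a carbonyl carbon, C5, that bears an amino group, a doubly bonded oxygen and the oxygen O8. O8 is bonded on to the nitrogen N4, which carries one hydrogen, and N4 is bonded to the hydroxyl oxygen O9. The products are `N[C:5](=O)[OH:9]` and `[O:8]=[NH:4]`. To get there, C5-O9 forms, C5-O8 breaks and N4-O9 breaks. The atoms C5, O8, N4 and O9 are the reacting atoms, and at the transition state they form a ring of four atoms.

What would someone say who had only these structures? The forecaster reasoned that the small ring should make the attack on the carbonyl carbon costly. It thought that a weak nitrogen-oxygen bond and stable products should soften that cost, and it guessed a barrier on these grounds. The forecaster expected addition to come first: C5-O9 should shorten ahead of N4-O9, giving a carbon of tetrahedral kind. Only afterwards would the two breaking bonds let go, the forecaster thought. Because addition would precede cleavage, it expected a profile in two stages. The forecaster judged that the transition state should be central.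

Before any of this can be tested, two conventions have to be known. As to the energies, barriers are counted from the minimum at the reactant end of the path; unless something else is named they are given in electronic energy, in the gas phase, at B3LYP-D3(BJ)/def2-SVP. As to the measure of bonding, the bond orders are of Wiberg's kind, in the IAO basis.

Where do the three bonds around C5 and N4 stand on the way up? The calculation finds that at 24% of the stretch of the path in which the bonds change the electronic energy at B3LYP-D3(BJ)/def2-SVP in the gas phase is 34.2 kcal/mol above the minimum at the reactant end of the path, with C5-O9 at 2.06 Å (bond order 0.13), C5-O8 at 1.65 Å (0.69), N4-O9 at 1.50 Å (0.93).

What has to be known next is the sequence, which a sceptic will want stated for each pair of bonds. For the two bonds at the carbonyl carbon, along the path C5-O8 changes before C5-O9. The forecast that C5-O8 would let go only after the addition does not hold. For the two breaking bonds, along the path N4-O9 lags behind C5-O8. On the pair that the addition argument rested on, the blind forecast that C5-O9 would change before N4-O9 along the path does not hold: along the path N4-O9 and C5-O9 change together.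

Does the profile show separate phases? The forecast that the path would run in two stages does not hold: the path runs in one stage.

Where along this stretch is the top? The transition state lies at 52% of the stretch of the path in which the bonds change. Regarding that position, the blind forecast that the transition state would be central holds: judged by how far the bond changes have come, the transition state is central.

How high is the top? The path's own level gives a 55.4 kcal/mol barrier in electronic energy above the minimum at the reactant end of the path at B3LYP-D3(BJ)/def2-SVP in the gas phase. A single-point energy on the same geometries yields a 59.3 kcal/mol barrier in electronic energy above the minimum at the reactant end of the path at ωB97M-V/def2-TZVP//B3LYP-D3(BJ)/def2-SVP in the gas phase. The blind forecast of 40.0 kcal/mol for the barrier in electronic energy above the minimum at the reactant end of the path at B3LYP-D3(BJ)/def2-SVP in the gas phase was 15.4 kcal/mol too low.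

What is left to check is the product end, where the acid carbon and the departing nitrogen-oxygen fragment can be inspected: at 97% of the stretch of the path in which the bonds change the electronic energy at B3LYP-D3(BJ)/def2-SVP in the gas phase is 16.7 kcal/mol above the minimum at the reactant end of the path, with C5-O9 at 1.40 Å (bond order 0.96), C5-O8 at 2.31 Å (0.03), N4-O9 at 2.16 Å (0.09).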